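How high is the barrier of this step, and which number do I quote when one saddle point seems to carry several?

Good question, and we can take it slowly, beginning with the drawing: `C[C@@H:5]1[N:2]=[N:7][CH2:8][CH:4]=[C:1]1Br>>C/[CH:5]=[C:1](/Br)[CH:4]=[CH2:8].[N:2]#[N:7]`. C5 carries a methyl group and is bonded to N2 and C1. C1 carries the bromine and a double bond to C4. C8 is a bare methylene end between C4 and N7. The ring is six-membered, and N2 and N7 share a double bond. Going to the right-hand side, C5-N2 and C8-N7 break, C1-C4 drops to a single bond, C5-C1 rises to a double bond, C4-C8 rises to a double bond, and N7-N2 rises to a triple bond. The step drawn here, read from left to right, is a retro-Diels-Alder loss of dinitrogen from a 3,6-dihydropyridazine to a diene.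

The forecaster reasoned that dinitrogen would be an exceptionally stable fragment to lose. It expected two weak carbon-nitrogen bonds traded for that triple bond to make the step steeply downhill. It expected the carbon fragment to gain a conjugated diene as well. It reasoned that the transition state should already enjoy much of the stabilization of the forming triple bond and diene. The forecaster thought the methyl on C5 and the bromine on C1 should each stabilize the developing diene and lower the barrier slightly.

Now we need an agreed scale. The level is ωB97M-V/def2-TZVP//B3LYP-D3(BJ)/def2-SVP in the gas phase and the energies are given in electronic energy, unless something else is named; a barrier is counted from the reactant at its lowest located minimum. For this saddle point the calculation finds a 16.4 kcal/mol barrier in electronic energy above the reactant at its lowest located minimum at ωB97M-V/def2-TZVP//B3LYP-D3(BJ)/def2-SVP in the gas phase. The blind forecast of 19.0 kcal/mol for the barrier in electronic energy above the reactant at its lowest located minimum at ωB97M-V/def2-TZVP//B3LYP-D3(BJ)/def2-SVP in the gas phase lies 2.6 kcal/mol over the calculated value.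

Let us walk through the kinds of energy, one rung at a time. The next rung brings a 14.4 kcal/mol barrier in electronic energy with zero-point energy above the reactant at its lowest located minimum at ωB97M-V/def2-TZVP//B3LYP-D3(BJ)/def2-SVP in the gas phase. One rung on comes a 14.6 kcal/mol barrier in enthalpy above the reactant at its lowest located minimum at ωB97M-V/def2-TZVP//B3LYP-D3(BJ)/def2-SVP in the gas phase. The free energy of activation is the free-energy difference between the saddle point and the reactant, the quantity that enters the rate constant. The calculation puts it at a 14.4 kcal/mol barrier in free energy (harmonic, 1 atm) above the reactant at its lowest located minimum at ωB97M-V/def2-TZVP//B3LYP-D3(BJ)/def2-SVP in the gas phase. With the low modes handled separately, the figure is a 14.2 kcal/mol barrier in free energy (low modes after Grimme, 1 atm) above the reactant at its lowest located minimum at ωB97M-V/def2-TZVP//B3LYP-D3(BJ)/def2-SVP in the gas phase. The standard state is the remaining switch, and there a 14.4 kcal/mol barrier in free energy (harmonic, 1 M) above the reactant at its lowest located minimum at ωB97M-V/def2-TZVP//B3LYP-D3(BJ)/def2-SVP in the gas phase and a 14.2 kcal/mol barrier in free energy (low modes after Grimme, 1 M) above the reactant at its lowest located minimum at ωB97M-V/def2-TZVP//B3LYP-D3(BJ)/def2-SVP in the gas phase stand side by side.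

Now hold the geometries still and change only the method. Keeping the structures of the saddle point and of the minima on both sides as B3LYP-D3(BJ)/def2-SVP gave them, the barrier in electronic energy above the reactant at its lowest located minimum in the gas phase is 13.1 kcal/mol at B3LYP-D3(BJ)/def2-SVP, 11.2 kcal/mol at B3LYP-D3(BJ)/def2-TZVP, 16.1 kcal/mol at M06-2X/6-31G(d), 17.2 kcal/mol at ωB97X-D/def2-TZVP and 16.4 kcal/mol at ωB97M-V/def2-TZVP. Taken one at a time, set against B3LYP-D3(BJ)/def2-SVP, B3LYP-D3(BJ)/def2-TZVP//B3LYP-D3(BJ)/def2-SVP lowers the barrier, counted from the reactant at its lowest located minimum, by 1.9 kcal/mol, both in electronic energy in the gas phase. Next, set against B3LYP-D3(BJ)/def2-SVP, M06-2X/6-31G(d)//B3LYP-D3(BJ)/def2-SVP raises the barrier, counted from the reactant at its lowest located minimum, by 3.0 kcal/mol, both in electronic energy in the gas phase. And set against B3LYP-D3(BJ)/def2-SVP, ωB97X-D/def2-TZVP//B3LYP-D3(BJ)/def2-SVP raises the barrier, counted from the reactant at its lowest located minimum, by 4.2 kcal/mol, both in electronic energy in the gas phase.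

Solvent comes at the end of this walk. Going from the gas phase to a conductor-like polarizable continuum model of acetonitrile at B3LYP-D3(BJ)/def2-SVP, in electronic energy, raises the barrier, counted from the reactant at its lowest located minimum, by 1.8 kcal/mol, and going from the gas phase to the SMD (solvation model based on density) continuum model of acetonitrile at B3LYP-D3(BJ)/def2-SVP, in electronic energy, raises the barrier, counted from the reactant at its lowest located minimum, by 2.5 kcal/mol. Going from the gas phase to a conductor-like polarizable continuum model of toluene at B3LYP-D3(BJ)/def2-SVP, in electronic energy, moves the barrier, counted from the reactant at its lowest located minimum, by 1.0 kcal/mol, which counts as about the same, and going from the gas phase to the SMD (solvation model based on density) continuum model of toluene at B3LYP-D3(BJ)/def2-SVP, in electronic energy, raises the barrier, counted from the reactant at its lowest located minimum, by 1.4 kcal/mol.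

Where does the step lead? The calculation arrives at a reaction energy in electronic energy between the minima at the two ends of the path at ωB97M-V/def2-TZVP//B3LYP-D3(BJ)/def2-SVP in the gas phase that comes to -36.1 kcal/mol. Beside that stand a reaction energy in electronic energy between the separate, relaxed molecules of the two sides at ωB97M-V/def2-TZVP//B3LYP-D3(BJ)/def2-SVP in the gas phase that comes to -36.1 kcal/mol and a reaction energy in electronic energy between the minima at the two ends of the path at B3LYP-D3(BJ)/def2-SVP in the gas phase that comes to -31.3 kcal/mol. The blind forecast of -46.0 kcal/mol for the reaction energy in electronic energy between the separate, relaxed molecules of the two sides at ωB97M-V/def2-TZVP//B3LYP-D3(BJ)/def2-SVP in the gas phase lies 9.9 kcal/mol under the calculated value.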